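The question: how high is the barrier of the step `COc1cccc[n:9]1.CCC[CH2:6][Cl:3]>>CCC[CH2:6][n+:9]1ccccc1OC.[Cl-:3]`, and what does its transition state look like?

On seeing the structures, the forecaster thought that the ring nitrogen N9 would attack C6 from the side opposite Cl3. The step drawn here, read from left to right, is a Menshutkin-type alkylation of an azine at nitrogen by an alkyl halide. Partner A is `COc1cccc[n:9]1`, which bears N9, and partner B is `CCC[CH2:6][Cl:3]`, which bears Cl3 and C6. Partner A is a six-membered ring that holds N9, with a methoxy group on the ring carbon next to N9. Partner B is an unbranched chain of four carbons with Cl3 on its end carbon C6. N9-C6 forms and C6-Cl3 breaks in the same step. The product side holds a ring cation, charged at N9, and a free chloride anion. The ring keeps its six atoms and its methoxy group, and the butyl chain now hangs on N9.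

The forecaster judged that an unbranched primary carbon like C6 would be easy to reach. The trouble was expected at the nitrogen. The forecaster reasoned that the methoxy group next to N9 would draw electron density away from the nitrogen by its inductive pull. It mistakenly thought that the oxygen lone pair would feed the ring carbons and leave N9 without help; in fact a methoxy group in that position gives π density to N9 as well. The same group was expected to stand in the way of the incoming chain. To the forecaster chloride would be a reluctant leaving group. The forecaster concluded that all of this should push the barrier up. A weak nucleophile and a reluctant leaving group should also shift the transition state toward the product side. The forecaster pictured C6-Cl3 stretched beyond its normal length. It pictured N9-C6 as already fairly short. It concluded that the transition state would be late.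

How high is the climb? Barriers are counted from the complex of the two partners; the geometries were optimised in that medium too; unless something else is named they are given in electronic energy, in a conductor-like polarizable continuum model of acetonitrile, at ωB97M-V/def2-TZVP//B3LYP-D3(BJ)/ma-def2-SVP (with p functions on hydrogen). In the calculation, on the geometries optimised at B3LYP-D3(BJ)/ma-def2-SVP (with p functions on hydrogen), the saddle point's and those of the minima on both sides, the barrier in electronic energy above the complex of the two partners in a conductor-like polarizable continuum model of acetonitrile comes to 18.1 kcal/mol at B3LYP-D3(BJ)/ma-def2-SVP (with p functions on hydrogen), 20.1 kcal/mol at B3LYP-D3(BJ)/def2-TZVP, 23.4 kcal/mol at PBE0-D3(BJ)/def2-TZVP, 25.4 kcal/mol at ωB97X-D/def2-TZVP and 24.5 kcal/mol at ωB97M-V/def2-TZVP. The blind forecast of 29.0 kcal/mol for the barrier in electronic energy above the complex of the two partners at ωB97M-V/def2-TZVP//B3LYP-D3(BJ)/ma-def2-SVP (with p functions on hydrogen) in a conductor-like polarizable continuum model of acetonitrile came out 4.5 kcal/mol too high. The step as a whole comes with a -10.6 kcal/mol reaction energy in electronic energy between the minima at the two ends of the path at ωB97M-V/def2-TZVP//B3LYP-D3(BJ)/ma-def2-SVP (with p functions on hydrogen) in a conductor-like polarizable continuum model of acetonitrile.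

Now the geometry of the saddle point. The three reacting atoms span an angle N9-C6-Cl3 of 163° at the transition state. Partner B enters the path with C6-Cl3 at 1.84 Å at the reactant end of the path. The optimised saddle point has C6-Cl3 at 2.37 Å at the transition state. The forecast of 2.42 Å for C6-Cl3 came out 0.05 Å too long, which counts as a hit.

The attacking side of the carbon is the other distance to look at, and the structure there shows N9-C6 at 2.25 Å. The forecast of 2.03 Å for N9-C6 came out 0.22 Å too short. The new bond ends the path with N9-C6 at 1.49 Å at the product end of the path.

Bond orders and charges need a definition here. By bond order is meant the Wiberg bond order in the IAO basis, by charge the IAO charge, at B3LYP-D3(BJ)/ma-def2-SVP (with p functions on hydrogen). The saddle point carries N9-C6 with a bond order of 0.27 at the transition state and C6-Cl3 with a bond order of 0.46. The charges are best read in pairs, atom by atom. For the leaving atom the calculation sets Cl3 with a charge of -0.20 e at the reactant end of the path beside Cl3 with a charge of -0.66 e at the transition state. The attacking atom has N9 with a charge of -0.35 e at the reactant end of the path beside N9 with a charge of -0.24 e at the transition state. The carbon between them has C6 with a charge of -0.19 e at the reactant end of the path beside C6 with a charge of -0.04 e at the transition state. Across the two partners, partner A has given up 0.22 e of charge at the transition state, and partner B has taken up 0.22 e of charge at the transition state.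

What remains is the look of the transition state. Each bond has its own progress: N9-C6 stands at 29% of its change in bond order at the transition state, and C6-Cl3 stands at 52% of its change in bond order. At the transition state, N9-C6 is less advanced than C6-Cl3. Along the path the bonds change in one stage. On average the two forming and breaking bonds stand at 40% of their change in bond order at the transition state. The blind forecast that the transition state would be late does not hold: the transition state is central.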